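We have one bond to make and none to break outright in `CO[C:7](C(=[OH+])[C:8](OC)=[CH2:6])=[CH2:4]>>CO[C+:7]1C(O)=[C:8](OC)[CH2:6][CH2:4]1`: C4-C6 forms, while C4-C7 and C8-C6 each drop to a single bond and the bond from C8 to the central carbon rises to a double bond. Let us take the left side apart on the board. In `[CH2:4]=[C:7](OC)C(=[OH+])[C:8](=[CH2:6])OC` a central carbon carries a protonated carbonyl oxygen, and that carbon is joined to C7 on one hand and to C8 on the other. C7 bears a methoxy group and the methylene end C4; C8 bears a methoxy group and the methylene end C6. The formal positive charge stands on the oxygen.

Now the right side. `CO[C:8]1=C(O)[C+:7](OC)[CH2:4][CH2:6]1` is a five-membered ring. Going round it we meet C7, the carbon with the hydroxyl group, C8, C6 and C4, and the formal positive charge now stands on C7. The carbon between C7 and C8 stays between them on the right, and its oxygen is now a hydroxyl group. C7 and C8 each keep their methoxy group. As drawn, from left to right, this step is a Nazarov cyclisation.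

We keep C4-C6, C4-C7 and C8-C6 in view as we walk along the path from the reactant end to the product end. Two conventions go on the board next. Bond orders are Wiberg bond orders in the IAO basis. Unless something else is named, an energy here is an electronic energy at B3LYP-D3(BJ)/def2-SVP in the gas phase, and a barrier is counted from the minimum at the reactant end of the path. The path runs in one stage.

Our eyes go to the two methylene ends, C4 and C6. 2% into the stretch of the path in which the bonds change, the electronic energy at B3LYP-D3(BJ)/def2-SVP in the gas phase stands at 3.7 kcal/mol above the minimum at the reactant end of the path; C4-C6 is 2.81 Å long (bond order 0.11).

Where does the transition state lie? The transition state lies at 38% of the stretch of the path in which the bonds change. How high does the path climb to reach it? The climb comes out as a barrier in electronic energy above the minimum at the reactant end of the path at B3LYP-D3(BJ)/def2-SVP in the gas phase that comes to 8.8 kcal/mol. Beside it stands a barrier in electronic energy above the minimum at the reactant end of the path at ωB97M-V/def2-TZVP//B3LYP-D3(BJ)/def2-SVP in the gas phase that comes to 10.0 kcal/mol.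

How far has the bond change come at the transition state? Judged by how far the bond change has come at the transition state, 30% (under 40% early, over 60% late), the transition state is early; the per cent of the stretch says where it lies on the way, which is another measure. Where along the stretch does C4-C6 reach the midpoint of its change? C4-C6 is half changed at 51% of the stretch of the path in which the bonds change.

Back at the transition state, we read C4-C6 once more. 38% into the stretch of the path in which the bonds change, the electronic energy at B3LYP-D3(BJ)/def2-SVP in the gas phase stands at 8.8 kcal/mol above the minimum at the reactant end of the path; C4-C6 is 2.42 Å long (bond order 0.34). The point at 38% of that stretch is not the path's end: its energy stands 49.2 kcal/mol above the minimum at the product end of the path. The calculation gives a -40.4 kcal/mol reaction energy in electronic energy between the minima at the two ends of the path at B3LYP-D3(BJ)/def2-SVP in the gas phase.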